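In `C[CH:3]=O` the carbonyl carbon C3 carries a methyl group, the oxygen and H3. In `C[C:5](C)=[C:2](N)O` C5 carries two methyl groups, and its double-bond partner C2 carries an amino group and a hydroxyl group. The product as drawn is `C[C:3](=O)[C:5](C)(C)[CH:2](N)O`.

Comparing the two sides settles what has to change. C5-C3 forms, C2-H3 forms and C3-H3 breaks, while C2-C5 drops to a single bond. H3 thus passes from C3 to C2 in the same step, and at the saddle point the reacting atoms C2, C5, C3 and H3 form a ring of four atoms.

That saddle point and the minima on both sides of it were optimised at B3LYP-D3(BJ)/def2-SVP, and every other level taken up here is a single point on those geometries. How high is the barrier at the geometry's own level? By how much does that number differ from one level to the next, and in which direction?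

What follows is electronic energy at B3LYP-D3(BJ)/def2-SVP in the gas phase wherever nothing else is named, with each barrier counted from the separated molecules. For this step the calculation gives a barrier of 39.2 kcal/mol in electronic energy above the separated molecules at B3LYP-D3(BJ)/def2-SVP in the gas phase.

The next question goes to B3LYP/def2-SVP: what barrier does this saddle point have there? The single points give a barrier of 46.6 kcal/mol in electronic energy above the separated molecules at B3LYP/def2-SVP//B3LYP-D3(BJ)/def2-SVP in the gas phase. Going from B3LYP-D3(BJ)/def2-SVP to B3LYP/def2-SVP//B3LYP-D3(BJ)/def2-SVP, in electronic energy in the gas phase, raises the barrier, counted from the separated molecules, by 7.4 kcal/mol.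

Which barrier does ωB97M-V/def2-TZVP, with another functional and another basis set, assign to the same saddle point? Here the step carries a barrier of 43.6 kcal/mol in electronic energy above the separated molecules at ωB97M-V/def2-TZVP//B3LYP-D3(BJ)/def2-SVP in the gas phase. Going from B3LYP-D3(BJ)/def2-SVP to ωB97M-V/def2-TZVP//B3LYP-D3(BJ)/def2-SVP, in electronic energy in the gas phase, raises the barrier, counted from the separated molecules, by 4.4 kcal/mol.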